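Which bonds change in `COC[CH2:6][OH:3].C/[N:7]=[CH:5]/c1ccoc1>>COC[CH:6]=[O:3].C[NH:7][CH2:5]c1ccoc1`, and what barrier does the calculation give for that change?

Two bonds break, H6-C6 and O3-H3, and two bonds form, H6-C5 and H3-N7. As drawn, from left to right, this step is an uncatalysed transfer of two hydrogens from an alcohol to an imine. The alcohol is a chain of two carbons: C6 bears the hydroxyl oxygen O3, which holds H3, and two hydrogens, one of them H6, while the other carbon of the chain bears a methoxy group. The imine has a methyl group on N7 and a furan ring on C5, joined through a ring carbon that has no bond to the ring oxygen; C5 also bears one hydrogen. The two hydrogens leave neighbouring atoms of the alcohol, C6 and O3, and arrive on neighbouring atoms of the imine, C5 and N7. C6-O3 rises to a double bond, and C5-N7 drops to a single bond. The products are an aldehyde, in which C6 bears one hydrogen, and a secondary amine, in which N7 bears the former H3 and C5 is a methylene carbon bearing the former H6.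

Barriers from the separated molecules, in electronic energy, in the gas phase, on geometries optimised at B3LYP-D3(BJ)/def2-SVP. Between B3LYP-D3(BJ)/def2-SVP and ωB97M-V/def2-TZVP this step's barrier moves by +9.9 kcal/mol: from 22.1 kcal/mol to 32.0 kcal/mol. The moves of 188 steps computed alike in its class have the median +10.9 kcal/mol; eight of ten moves range from +10.1 kcal/mol to +11.8 kcal/mol: this step lies under the lower end of that span. What carries over to a next step computed alike is the barrier at B3LYP-D3(BJ)/def2-SVP plus the class's median, with an allowance of 0.9 kcal/mol, as an estimate of the barrier at ωB97M-V/def2-TZVP: in the class itself that held for eight of ten or more of the steps. This step's own barriers, 22.1 kcal/mol at B3LYP-D3(BJ)/def2-SVP and 32.0 kcal/mol at ωB97M-V/def2-TZVP, differ by 9.9 kcal/mol; once the median is added the distance is 1.0 kcal/mol (the sum: 33.0 kcal/mol): outside the allowance. This step does not belong to the 188 steps counted.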